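`C[Si](C)(C)C[C@@H:8]([C:9](C)=[O:4])[SiH3:7]`

What becomes of the silyl group on this ketone, and how high is the barrier?

Let's start with what the drawing shows. C8 carries the silyl group Si7, one hydrogen and a methylene that bears a trimethylsilyl group. Its neighbour C9 is the carbonyl carbon, with a methyl group and the double bond to O4. The step as drawn is `C[Si](C)(C)C[C@@H:8]([C:9](C)=[O:4])[SiH3:7]>>C[Si](C)(C)C/[CH:8]=[C:9](/C)[O:4][SiH3:7]`. As drawn, from left to right, this step is a 1,3-shift of a silyl group from carbon to oxygen. Now read the two sides against each other: Si7-O4 forms, Si7-C8 breaks, C8-C9 rises to a double bond and C9-O4 drops to a single bond.

Before we come to any number, consider what a forecaster reasoned from these structures. The forecaster reasoned that O4 would approach Si7 as a lone-pair donor. It argued that silicon would readily accept a fifth ligand. The forecaster expected partial bonding to Si7 to build up while Si7-C8 stayed largely intact. It expected Si7-O4 to change before Si7-C8. The forecaster argued that a silyl group bearing only hydrogens would give no reason for a pentacoordinate intermediate. It concluded that the path would have a single stage. The forecaster judged that substantial bond reorganization would come before the crest, and it concluded that the transition state would be central. It also reasoned from the small silyl group to a figure for the barrier.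

Now let the calculation speak. Barriers are counted from the minimum at the reactant end of the path; unless something else is named they are given in electronic energy, in the gas phase, at B3LYP-D3(BJ)/def2-SVP. In what follows, bond orders are Wiberg bond orders in the IAO basis.

Take the distances from Si7 to O4 and to C8: 3% into the stretch of the path in which the bonds change, the electronic energy at B3LYP-D3(BJ)/def2-SVP in the gas phase stands at 13.6 kcal/mol above the minimum at the reactant end of the path; Si7-O4 is 2.46 Å long (bond order 0.08), Si7-C8 is 1.93 Å long (0.82).

Where does the transition state lie? The transition state lies at 50% of the stretch of the path in which the bonds change. The blind forecast that the transition state would be central holds: judged by how far the bond changes have come at the transition state, 52% on average (under 40% early, over 60% late), the transition state is central; the per cent of the stretch says where it lies on the way, which is another measure.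

How far along the stretch does each bond to silicon reach its midpoint? Si7-O4 reaches half of its change at 50% of the stretch of the path in which the bonds change, and Si7-C8 reaches half of its change at 48% of that stretch. On the sequence of those two bonds: the blind forecast that Si7-O4 would change before Si7-C8 along the path stays open: the calculation does not settle it. As for the shape of the whole path, the forecast that the path would run in one stage holds: the path has a single stage.

How high is the barrier? The calculation gives a barrier in electronic energy above the minimum at the reactant end of the path at ωB97M-V/def2-TZVP//B3LYP-D3(BJ)/def2-SVP in the gas phase that comes to 29.8 kcal/mol. Beside it stands a barrier in electronic energy above the minimum at the reactant end of the path at B3LYP-D3(BJ)/def2-SVP in the gas phase that comes to 34.5 kcal/mol. The blind forecast of 27.0 kcal/mol for the barrier in electronic energy above the minimum at the reactant end of the path at B3LYP-D3(BJ)/def2-SVP in the gas phase came out 7.5 kcal/mol too low.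

Look once more at Si7-O4 and Si7-C8: 76% into the stretch of the path in which the bonds change, the electronic energy at B3LYP-D3(BJ)/def2-SVP in the gas phase stands at 23.1 kcal/mol above the minimum at the reactant end of the path; Si7-O4 is 1.78 Å long (bond order 0.66), Si7-C8 is 2.53 Å long (0.10).

At 76% of that stretch the path is not yet at its end: the energy there lies 30.1 kcal/mol above the minimum at the product end of the path. The step carries a -7.0 kcal/mol reaction energy in electronic energy between the minima at the two ends of the path at B3LYP-D3(BJ)/def2-SVP in the gas phase.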